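`Br[C:3]#[N+:2][O-:9].C[C:4](c1ccc(OC(F)(F)F)cc1)=[S:1]>>C[C@:4]1(c2ccc(OC(F)(F)F)cc2)[O:9][N:2]=[C:3](Br)[S:1]1`

`[CH:3]#[N+:2][O-:9].C[C:4](c1ccc(OC(F)(F)F)cc1)=[S:1]>>C[C@@:4]1(c2ccc(OC(F)(F)F)cc2)[O:9][N:2]=[CH:3][S:1]1`

The pair shown is made of two reactions of a single class: each time, from left to right as drawn, a 1,3-dipolar cycloaddition of a nitrile oxide to a thiocarbonyl group.

Both members start from the same thiocarbonyl compound. In it, S1 is double-bonded to C4, and C4 carries a methyl group and a benzene ring with a trifluoromethoxy group in the para position. The other molecule on the left-hand side is the nitrile oxide, an open chain of C3, N2 and O9. C3 and N2 are joined by a triple bond, N2 carries a positive formal charge and O9 a negative one.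

The right-hand side of each reaction holds a single molecule, with every atom of the two starting molecules still in it. Its centre is a five-membered ring that runs from C4 through O9, N2, C3 and S1 back to C4. Two bonds form, and they are the same in both members: C3-S1 and O9-C4. S1-C4 drops to a single bond, and C3-N2 drops to a double bond. The formal charges on N2 and O9 are gone on the right-hand side.

The one group that changes is the group on C3: a bromine atom in the bromo member, a hydrogen atom in the hydrogen member. C3 is one of the atoms whose bonds change, and the group sits directly on it on both sides. On the left-hand side it is attached to the end carbon of the nitrile oxide. On the right-hand side it is attached to the ring carbon between N2 and S1.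

For both members the reaction energy is taken between the separate, relaxed molecules of the two sides, right-hand side less left-hand side; neither the level nor the medium changes: each number is a reaction energy at B3LYP-D3(BJ)/def2-SVP in the gas phase; the same structures, optimised at B3LYP-D3(BJ)/def2-SVP, are used for both kinds of energy, and the harmonic frequencies come from that level; a difference of 1.0 kcal/mol or less is too close to call; above that, the lower reaction energy is the more negative or less positive one; a molecule's zero-point-corrected energy takes in, beside the electronic energy, the energy that its harmonic vibrations keep at absolute zero. In electronic energy, -42.1 kcal/mol is computed as the reaction energy of the bromo member, -36.6 kcal/mol as that of the hydrogen member, so that the bromo member lies 5.5 kcal/mol lower. The bromo member's reaction energy in the zero-point-corrected energy amounts to -39.9 kcal/mol, the hydrogen member's to -32.9 kcal/mol, so that the bromo member lies 7.0 kcal/mol lower. Subtracting the bromo member's reaction energy from the hydrogen member's gives the energy of a formal exchange: the hydrogen member's reaction forwards, the bromo member's backwards. The step from electronic energy to the zero-point-corrected energy changes the reaction energy of the bromo member by +2.2 kcal/mol and that of the hydrogen member by +3.7 kcal/mol; the difference reads +5.5 kcal/mol in electronic energy and +7.0 kcal/mol in the zero-point-corrected energy and so changes by 1.5 kcal/mol. In this class, where 83 pairs of 59 reactions are counted, 0.8 kcal/mol is the median size of a difference's change, 3.6 kcal/mol that of a reaction energy's shift; in eight pairs out of ten the change is 1.2 kcal/mol or less; 55 pairs can be ranked in electronic energy, and in the zero-point-corrected energy the ranking is unchanged in 52, reversed in none and lost, as too close, in 3; this pair was itself counted for the class. In the case of one more pair from this class, estimate the difference in the zero-point-corrected energy by the one in electronic energy; eight times out of ten the two lie within 1.2 kcal/mol; the ranking is kept in 52 of 55 ranked pairs; a difference changes by 0.8 kcal/mol in the median, a reaction energy on its own shifts by 3.6 kcal/mol: at least twice as much; the 1.2 kcal/mol reflects how the differences scatter, not how accurate the harmonic treatment is. The rule, applied to this pair, misses by 1.5 kcal/mol, outside the 1.2 kcal/mol allowed; the ranking is the same both times: the bromo member lies lower in electronic energy and in the zero-point-corrected energy.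

How often such an estimate holds was counted on some computed cases of the class; for further cases it may hold less often.

For steps of this kind the more reliable ωB97M-V/def2-TZVP puts the electronic reaction energy about 8 kcal/mol lower than B3LYP-D3(BJ)/def2-SVP does.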